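What is the barrier of this step, and on what does its number depend?

The bonds to be made and broken in `Cc1cc(C)c[n:4]c1.C[C:3]1(C(F)(F)F)[O:2][O:7]1>>Cc1cc(C)c[n+:4]([O-:2])c1.C[C:3](C(F)(F)F)=[O:7]` are these: N4-O2 forms, O2-O7 breaks and O2-C3 breaks. The step drawn here, read from left to right, is an oxidation of a pyridine at nitrogen to its N-oxide by a dioxirane. The pyridine `Cc1c[n:4]cc(C)c1` carries two methyl groups, and its ring nitrogen N4 is the atom that takes up O2. The dioxirane `C[C:3]1(C(F)(F)F)[O:2][O:7]1` holds a three-membered ring of two oxygen atoms and one carbon, and that carbon bears a methyl group and a trifluoromethyl group. O2 ends on N4 in `Cc1cc(C)c[n+]([O-])c1`. O7 stays on C3 in `C[C:3](=[O:7])C(F)(F)F`, where O7-C3 rises to a double bond.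

This path has one saddle point, and two questions stand open. How does its height change with the kind of energy? From which starting point is it counted?

The setting, unless another is named: electronic energy, ωB97M-V/def2-TZVP//B3LYP-D3(BJ)/def2-SVP, the gas phase, with a barrier measured from the separated molecules. The starting figure for the step is a barrier that comes to 11.6 kcal/mol in electronic energy above the separated molecules at ωB97M-V/def2-TZVP//B3LYP-D3(BJ)/def2-SVP in the gas phase.

Now the kinds of energy, one at a time. Zero-point energy brings a barrier that comes to 11.8 kcal/mol in electronic energy with zero-point energy above the separated molecules at ωB97M-V/def2-TZVP//B3LYP-D3(BJ)/def2-SVP in the gas phase. Enthalpy comes next with a barrier that comes to 11.8 kcal/mol in enthalpy above the separated molecules at ωB97M-V/def2-TZVP//B3LYP-D3(BJ)/def2-SVP in the gas phase. Free energy brings a barrier that comes to 23.5 kcal/mol in free energy (harmonic, 1 atm) above the separated molecules at ωB97M-V/def2-TZVP//B3LYP-D3(BJ)/def2-SVP in the gas phase. For the same change of kind, at B3LYP-D3(BJ)/def2-SVP in the gas phase, free energy (harmonic, 1 atm) in place of electronic energy raises the barrier, counted from the separated molecules, by 11.9 kcal/mol.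

The treatment of low modes after Grimme gives each vibration an entropy between that of a harmonic oscillator and that of a free rotor, the softer the vibration the closer to the rotor, and it leaves zero-point energy and enthalpy harmonic. With that treatment the calculation arrives at a barrier that comes to 24.7 kcal/mol in free energy (low modes after Grimme, 1 atm) above the separated molecules at ωB97M-V/def2-TZVP//B3LYP-D3(BJ)/def2-SVP in the gas phase. The other standard state gives a barrier that comes to 21.6 kcal/mol in free energy (harmonic, 1 M) above the separated molecules at ωB97M-V/def2-TZVP//B3LYP-D3(BJ)/def2-SVP in the gas phase. With the low modes treated after Grimme, that standard state gives a barrier that comes to 22.8 kcal/mol in free energy (low modes after Grimme, 1 M) above the separated molecules at ωB97M-V/def2-TZVP//B3LYP-D3(BJ)/def2-SVP in the gas phase.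

What about the starting point? The two partners also form a complex at the reactant end of the path, and from that zero the saddle point stands at a barrier that comes to 16.5 kcal/mol in electronic energy above the complex of the two partners at ωB97M-V/def2-TZVP//B3LYP-D3(BJ)/def2-SVP in the gas phase. The same zero in free energy gives a barrier that comes to 18.5 kcal/mol in free energy (harmonic, 1 atm) above the complex of the two partners at ωB97M-V/def2-TZVP//B3LYP-D3(BJ)/def2-SVP in the gas phase. Counted from the complex of the two partners the barrier in electronic energy at B3LYP-D3(BJ)/def2-SVP in the gas phase is 7.8 kcal/mol higher than counted from the separated molecules. Keep basis-set superposition in mind: with a double-zeta basis, partners that sit close use each other's basis functions, so the complex and the saddle point both come out a few kcal/mol too low relative to the separated molecules.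

Where does the step lead? The path ends with a reaction energy that comes to -40.4 kcal/mol in electronic energy between the minima at the two ends of the path at B3LYP-D3(BJ)/def2-SVP in the gas phase. The step shows a reaction energy that comes to -34.9 kcal/mol in electronic energy between the minima at the two ends of the path at ωB97M-V/def2-TZVP//B3LYP-D3(BJ)/def2-SVP in the gas phase.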